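`C/[N+:4]([CH2-:5])=[CH:9]\C.C[CH:2]=[CH2:7]>>C[N:4]1[CH2:5][CH2:7][C@@H:2](C)[C@H:9]1C`

`C/[N+:4]([CH2-:5])=[CH:9]\C.CO[CH:2]=[CH2:7]>>CO[C@H:2]1[C@@H:9](C)[N:4](C)[CH2:5][CH2:7]1`

The pair shown is made of two reactions of a single class: from left to right as drawn, a 1,3-dipolar cycloaddition of an azomethine ylide to an alkene each time.

A single group separates the two structures: a methyl group in the methyl member, a methoxy group in the methoxy member. The left-hand side of each reaction holds two molecules. One is the azomethine ylide, common to both members, with a formal positive charge on N4, a formal negative charge on C5 and a double bond between N4 and C9. The other is the alkene, with its double bond between C2 and C7. The right-hand side is one neutral molecule. Two bonds form, C9-C2 and C5-C7, and they close a five-membered ring of N4, C5, C7, C2 and C9. C9-N4 drops to a single bond, and C2-C7 drops to a single bond. The changed group sits directly on C2, an atom whose bonds change, on both sides; the methoxy group is attached there through its oxygen.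

The four numbers rest on the structures optimised in the gas phase; either member's reaction energy is a difference between the separate, relaxed molecules of the two sides: right-hand side less left-hand side; what is compared throughout is the electronic reaction energy at B3LYP-D3(BJ)/def2-SVP; reaction energies are ranked with their signs, the more negative being the lower, and not ranked at 1.0 kcal/mol or less apart.

In the gas phase, -71.0 kcal/mol is computed as the reaction energy of the methyl member, -67.6 kcal/mol as that of the methoxy member: the methyl member is lower in reaction energy by 3.4 kcal/mol.

The methyl member has a reaction energy of -69.5 kcal/mol in a conductor-like polarizable continuum model of toluene, the methoxy member one of -66.3 kcal/mol; the methyl member's reaction energy is the lower of the two, by 3.2 kcal/mol.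

The difference, the methoxy member's reaction energy less the methyl member's, is itself a reaction energy: that of a formal exchange, the methoxy member's reaction run forwards and the methyl member's run backwards.

As the medium changes, the methyl member's reaction energy shifts by +1.5 kcal/mol, the methoxy member's by +1.3 kcal/mol; the difference was +3.4 kcal/mol and becomes +3.2 kcal/mol: a change of 0.2 kcal/mol.

Within the class (381 counted pairs from 354 reactions), by size, reaction energies shift by 2.3 kcal/mol in the median and differences change by 0.3 kcal/mol; eight in ten differences change by no more than 0.5 kcal/mol; a lower member is named in the gas phase in 298 pairs; in the conductor-like model of toluene that member stays lower in 288, gives way in none, and the call is too close in 10; this pair is part of that count.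

For a pair of the class that was not counted, take the difference as it stands in the gas phase and use that value in the conductor-like model of toluene: eight pairs out of ten stay within 0.5 kcal/mol; of the 298 ranked pairs the ranking survives in 288; single reaction energies are shifted at least twice as much, 2.3 kcal/mol against 0.3 kcal/mol in the median; the 0.5 kcal/mol reflects how the differences scatter, not how accurate the continuum model is.

For this pair the rule is off by 0.2 kcal/mol, a miss within the 0.5 kcal/mol that covers eight pairs in ten; the methyl member stays the lower member, in the gas phase and in the conductor-like model of toluene.

How often such an estimate holds was counted on some computed cases of the class; for further cases it may hold less often.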